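What sits on the reacting atoms as drawn? The reaction is `Cl/[CH:8]=[CH:1]/[CH:3]=[CH2:9].C[C:7](C=O)=[CH2:5]>>C[C@:7]1(C=O)[CH2:9][CH:3]=[CH:1][C@H:8](Cl)[CH2:5]1`. In the chain of four carbons, C8 carries the chlorine and C9 is a methylene end. In the other partner, C5 is a methylene end, and C7 carries a methyl group and a formyl group. As drawn, from left to right, this step is a Diels-Alder reaction. Two bonds form, C9-C7 and C8-C5, and they close a six-membered ring. In the same step C3-C1 rises to a double bond, while C9-C3, C1-C8 and C7-C5 each drop to a single bond.

What is still open? Which saddle point is meant, how high does it stand, and how far does its height depend on the way it is quoted? The first of these has a plain answer: the transition state under discussion is exo, with the formyl C=O s-cis to the reacting C7-C5 double bond, and its reacting atoms form a ring of six atoms.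

One saddle point can be quoted as several numbers, so what must be fixed before any of them? A figure with no stated terms tells a careful reader nothing. The setting, unless another is named: electronic energy, ωB97M-V/def2-TZVP//B3LYP-D3(BJ)/def2-SVP, the gas phase, with a barrier measured from the separated molecules.

How high, in those terms, is the saddle point? The calculation finds a barrier of 20.7 kcal/mol in electronic energy above the separated molecules at ωB97M-V/def2-TZVP//B3LYP-D3(BJ)/def2-SVP in the gas phase.

Is that figure tied to the method? To find out, keep the geometries and change the method alone. The barrier in electronic energy above the separated molecules in the gas phase, always with the saddle point and the minima on both sides as optimised at B3LYP-D3(BJ)/def2-SVP, comes to 13.8 kcal/mol at B3LYP-D3(BJ)/def2-SVP, 23.9 kcal/mol at B3LYP/6-31G(d), 17.7 kcal/mol at B3LYP-D3(BJ)/def2-TZVP, 17.5 kcal/mol at M06-2X/6-311+G(d,p) and 20.7 kcal/mol at ωB97M-V/def2-TZVP.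

A careful reader also asks for each shift against a stated reference, and the reference here is the level that produced the geometries. Taking one alternative, set against B3LYP-D3(BJ)/def2-SVP, B3LYP/6-31G(d)//B3LYP-D3(BJ)/def2-SVP raises the barrier, counted from the separated molecules, by 10.1 kcal/mol; both barriers are in electronic energy in the gas phase. Next, set against B3LYP-D3(BJ)/def2-SVP, B3LYP-D3(BJ)/def2-TZVP//B3LYP-D3(BJ)/def2-SVP raises the barrier, counted from the separated molecules, by 3.9 kcal/mol; both barriers are in electronic energy in the gas phase. Then, set against B3LYP-D3(BJ)/def2-SVP, M06-2X/6-311+G(d,p)//B3LYP-D3(BJ)/def2-SVP raises the barrier, counted from the separated molecules, by 3.7 kcal/mol; both barriers are in electronic energy in the gas phase.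

Where does the step lead once the saddle point is passed? The path shows a reaction energy that comes to -34.2 kcal/mol in electronic energy between the minima at the two ends of the path at B3LYP-D3(BJ)/def2-SVP in the gas phase. The calculation returns a reaction energy that comes to -39.1 kcal/mol in electronic energy between the minima at the two ends of the path at ωB97M-V/def2-TZVP//B3LYP-D3(BJ)/def2-SVP in the gas phase.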